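For the step `COC(OC)[C@:5]1(C(F)(F)F)[CH2:8][C:1](=O)[O:6]1>>COC(OC)[C:5](C(F)(F)F)=[CH2:8].O=[C:1]=[O:6]`, how far along its path does the saddle point lie, and where does that place it among the steps of its class?

The bonds to be broken are C8-C1 and C5-O6, and no pair of atoms that stands apart in the reactant ends up joined. C8-C5 rises to a double bond, and O6-C1 rises to a double bond. As drawn, from left to right, this step is a loss of carbon dioxide from a beta-lactone ([2+2] cycloreversion to an alkene).

The reactant is a lactone with a four-membered ring. Going round that ring, O6 is joined to C5, C5 to C8, C8 to C1, and C1 back to O6. C1 is the carbonyl carbon of the lactone: it carries a doubly bonded oxygen outside the ring, and that oxygen stays on C1 in the product. O6 is the ring oxygen, the singly bonded oxygen of the ester link. C8 is a methylene carbon; it bears two hydrogens and stands between C5 and C1. C5 carries no hydrogen. Beyond its two ring bonds it bears a trifluoromethyl group and a dimethoxymethyl group, the latter an acetal carbon with two methoxy groups and one hydrogen. C5 is also the stereocentre of the lactone as drawn.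

Both groups stand on C5, and neither stands on C8 or C1, so the two ends of the new double bond differ: C5 carries the two groups, C8 its two hydrogens. The two breaking bonds differ in their surroundings as drawn as well: C5-O6 has the substituted carbon at one end and the ring oxygen at the other, while C8-C1 has the methylene carbon at one end and the carbonyl carbon at the other. The acetal and the trifluoromethyl group take no part in the bond changes as drawn, and none of their bonds appears among those that change.

On the product side, C5 keeps both groups and C8 keeps both hydrogens. The alkene has a methylene end at C8, and C5 has three neighbours where it had four, with its stereocentre gone. C1 leaves with O6 and the carbonyl oxygen as carbon dioxide. One molecule goes in, and two come out: the alkene and carbon dioxide.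

Counted from the minimum at the reactant end of the path, the energies are electronic, at B3LYP-D3(BJ)/def2-SVP in the gas phase; how far a bond has come is measured by the share made of its change in Wiberg bond order from end to end of the path. The step has a barrier of 41.4 kcal/mol and a reaction energy of -15.0 kcal/mol. The saddle point has C8-C1 at 1.82 Å (bond order 0.51) and C5-O6 at 2.08 Å (bond order 0.23). On the mean the two breaking bonds have come 61% of their way at the saddle point; the 142 steps of its class computed alike show a median of 59%, eight of ten between 57% and 60%: this step lies at the upper edge of that span, within a point of its end. Up to a reaction energy of -14.7 kcal/mol, their median, these steps make up the more downhill half, with saddle points at a median of 59%; the other half at 59%: within a point of each other: in this class the two halves do not part; this step is of the more downhill half. From class to class: of the 87 classes computed alike, the third whose median reaction energies are the most downhill (-107.9 kcal/mol to -31.5 kcal/mol) has its classes' saddle points at a median of 27%, the middle third 39%, the third at the uphill end (-9.5 kcal/mol to +39.7 kcal/mol) 51%; this step's class, at -14.7 kcal/mol, is of the middle third; for related steps textbooks know this direction, the more downhill the earlier the saddle point, as the Hammond postulate. Over the steps of this step's class the bond in C8-C1's place is the further along at the saddle point in 0 of every 100, the one in C5-O6's place in 98; in 2 the two are level or no call can be made; in this step C5-O6 is the further along. In this step's class the bonds have come within 2 points of the class's median in eight of ten or more of the steps: so much to allow for on a next step of the class.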